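The question: for the step `Cl/[CH:6]=[CH:8]/[CH:9]=[CH2:5].O=C1NC(=O)[CH:3]=[CH:2]1>>O=C1NC(=O)[C@@H:3]2[C@H:6](Cl)[CH:8]=[CH:9][CH2:5][C@H:2]12`, how high is the barrier, and how far does the number differ from level to level?

As drawn, C6 carries the chlorine atom and stands at one end of a chain of four carbons, C6, C8, C9 and C5; C5, at the other end, is a methylene end. C2 and C3 are the two doubly bonded carbons of the second molecule, a five-membered ring that holds one nitrogen atom, and each of them stands next to a carbonyl group of that ring. Two bonds form, C5-C2 and C6-C3, and a new six-membered ring closes in the product. C5-C9, C8-C6 and C2-C3 each drop to a single bond, and C9-C8 rises to a double bond. C6 keeps its chlorine atom and, in the product, is bonded to C3.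

As drawn, from left to right, this step is a Diels-Alder reaction.

The saddle point and the minima on both sides were optimised at B3LYP-D3(BJ)/def2-SVP, and every other level is a single point on those structures. At the saddle point the reacting atoms form a ring of six atoms, in the endo shape. Two questions are open. How high is the barrier at the level of the geometries? And what number does each further level give on the same structures?

The level is B3LYP-D3(BJ)/def2-SVP in the gas phase, the energies are given in electronic energy and a barrier is counted from the separated molecules, unless something else is named. The calculation gives a 6.6 kcal/mol barrier at B3LYP-D3(BJ)/def2-SVP in the gas phase, in electronic energy, above the separated molecules. The step as a whole carries a reaction energy of -44.6 kcal/mol at B3LYP-D3(BJ)/def2-SVP in the gas phase, in electronic energy, between the separate, relaxed molecules of the two sides.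

The next level keeps the basis set of the geometries and changes the functional. This single point yields a 4.8 kcal/mol barrier at PBE0-D3(BJ)/def2-SVP//B3LYP-D3(BJ)/def2-SVP in the gas phase, in electronic energy, above the separated molecules. For the whole step it yields a reaction energy of -54.3 kcal/mol at PBE0-D3(BJ)/def2-SVP//B3LYP-D3(BJ)/def2-SVP in the gas phase, in electronic energy, between the separate, relaxed molecules of the two sides. With B3LYP-D3(BJ)/def2-SVP as the reference, PBE0-D3(BJ)/def2-SVP//B3LYP-D3(BJ)/def2-SVP gives a barrier, counted from the separated molecules, that is 1.8 kcal/mol lower, in electronic energy in the gas phase.

The remaining level differs from that of the geometries in functional and basis set alike. On the same structures it comes to a 13.5 kcal/mol barrier at ωB97X-D/6-311+G(d,p)//B3LYP-D3(BJ)/def2-SVP in the gas phase, in electronic energy, above the separated molecules. The whole step there carries a reaction energy of -46.5 kcal/mol at ωB97X-D/6-311+G(d,p)//B3LYP-D3(BJ)/def2-SVP in the gas phase, in electronic energy, between the separate, relaxed molecules of the two sides. With B3LYP-D3(BJ)/def2-SVP as the reference, ωB97X-D/6-311+G(d,p)//B3LYP-D3(BJ)/def2-SVP gives a barrier, counted from the separated molecules, that is 6.9 kcal/mol higher, in electronic energy in the gas phase.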